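Bonds to make and break in `C[O:5][C:3][CH2:9]c1cccnc1>>C[O:5]/[CH:3]=[CH:9]\c1cccnc1`: H9-C3 forms and H9-C9 breaks. As drawn, from left to right, this step is a 1,2-shift of hydrogen in a singlet carbene. H9 travels between two carbons that are already joined to each other, C9 and C3. On the left, C3 is the carbene carbon, bonded to O5 and C9 alone. O5 carries a methyl group, which makes this a methoxy substituent on the carbene carbon. C9 carries two hydrogens, one of them H9, plus a pyridine ring. On the right, C3 holds the former H9, C9 keeps its other hydrogen and the ring, and C9-C3 rises to a double bond. O5-C3 is drawn single on both sides, even though O5 stands right on the carbon that receives H9. What happens to that bond along the way?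

Where does H9 sit at the saddle point: nearer C9, nearer C3, or midway? The optimised structure has H9-C3 at 1.32 Å and H9-C9 at 1.33 Å at the transition state. For scale, the path opens with an H9-C9 distance of 1.10 Å at the reactant end of the path and closes on an H9-C3 distance of 1.10 Å at the product end of the path.

Now the electronic side of the same structure. The charges are IAO charges and the bond orders are of Wiberg's kind, in the IAO basis, at B3LYP-D3(BJ)/def2-SVP. The saddle point has a bond order of 0.44 for H9-C3 at the transition state and a bond order of 0.46 for H9-C9. It also has a bond order of 1.42 for C9-C3 and a bond order of 1.23 for O5-C3, which covers the question about the oxygen. How far have H9-C3 and H9-C9 each moved? H9-C3 stands at 46% of its change in bond order, and H9-C9 stands at 51% of its change in bond order. The calculation puts a synchronicity of 0.95 at the transition state on this pair. The transition state is central, and along the path the bonds change in one stage.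

Which atoms take up or give off electrons as H9 crosses? On the moving hydrogen, the charge runs from 0.11 e on H9 at the reactant end of the path to 0.23 e on H9 at the transition state. On the carbon it leaves, the charge runs from -0.29 e on C9 at the reactant end of the path to -0.22 e on C9 at the transition state. On the carbon it joins, the charge runs from -0.01 e on C3 at the reactant end of the path to -0.09 e on C3 at the transition state.

How high is the barrier, and how much does the figure move between methods? Unless something else is named, an energy here is a free energy (low modes after Grimme, 1 M) at PBE0-D3(BJ)/def2-SVP on geometries from B3LYP-D3(BJ)/def2-SVP in the gas phase, and a barrier is counted from the reactant at its lowest located minimum. Keeping the structures of the saddle point and of the minima on both sides as B3LYP-D3(BJ)/def2-SVP gave them, the barrier in free energy (low modes after Grimme, 1 M) above the reactant at its lowest located minimum in the gas phase is 20.9 kcal/mol at B3LYP-D3(BJ)/def2-SVP, 24.2 kcal/mol at B3LYP/6-31G(d), 23.9 kcal/mol at M06-2X/6-31G(d), 22.0 kcal/mol at M06-2X/def2-TZVP and 18.7 kcal/mol at PBE0-D3(BJ)/def2-SVP. Where does the step end? The two sides are separated by a reaction energy in free energy (low modes after Grimme, 1 M) between the separate, relaxed molecules of the two sides at PBE0-D3(BJ)/def2-SVP//B3LYP-D3(BJ)/def2-SVP in the gas phase that comes to -55.2 kcal/mol.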